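`N[C:1](N)=[N:6]O.C[C:8](N)=[O:2]`

Student: When hydroxyguanidine meets acetamide, how far is the barrier of this step corrected, and which way?

Tutor: The ring of atoms in which the bonds change has four members at the saddle point, C1, N6, C8 and O2, and they come from this reaction: `N[C:1](N)=[N:6]O.C[C:8](N)=[O:2]>>C[C@:8]1(N)[O:2][C:1](N)(N)[N:6]1O`. This step is classed by the bonds that change in it: a carbon-nitrogen bond forms, a carbon-oxygen bond forms, a carbon-nitrogen double bond becomes a single bond and a carbon-oxygen double bond becomes a single bond; the other members are steps that start from two molecules, taken from a public data set and computed anew, that share this pattern. For the class it counts which bonds change and which of them share an atom, nothing else in the molecules; no member has more than 9 non-hydrogen atoms.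

In hydroxyguanidine, C1 carries two amino groups and a double bond to N6, and N6 also carries a hydroxyl group. In acetamide, C8 carries a methyl group, an amino group and a double bond to O2, which has no other neighbour. The two molecules become joined at two places. The nitrogen N6 attaches to the carbon C8, and C8-N6 forms. The oxygen O2 attaches to the carbon C1, and O2-C1 is a new bond. In the same step C8-O2 drops to a single bond and C1-N6 drops to a single bond. In the product a new ring of four atoms holds O2 and N6 as the links between C1 and C8. C1 bears two amino groups, C8 bears a methyl and an amino group and is drawn as a stereocentre, and N6 bears a hydroxyl group.

The two barriers are taken from the separated molecules; one level serves throughout, B3LYP-D3(BJ)/def2-SVP in the gas phase, for geometries and harmonic frequencies too; in this class two molecules meet at the saddle point. Vibrations keep half a quantum each even at absolute zero: the zero-point energy; its change on the way to the saddle point goes into the barrier. This step's barrier: 38.6 kcal/mol in electronic energy, 39.6 kcal/mol with zero-point energy; the correction is +1.0 kcal/mol. Among 46 steps of this class the correction runs from +0.9 kcal/mol to +2.3 kcal/mol in four cases of five, with +1.6 kcal/mol as its median; the step told here lies inside that range. On a further step of the class add 1.6 kcal/mol to the electronic barrier and keep a margin of 0.7 kcal/mol: that held in at least four of five counted steps. Applied here the rule yields 40.2 kcal/mol, the calculation 39.6 kcal/mol; that leaves 0.6 kcal/mol, which is inside the margin.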